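The sulfine `C/[C:9](c1cccc([N+](=O)[O-])c1)=[S+:7]\[O-:5]` bears two groups on its carbon C9: a methyl group and a phenyl ring with a nitro group meta to the point of attachment. C9 is doubly bonded to S7, and S7 carries the terminal oxygen O5; as drawn, S7 has a formal positive charge and O5 a formal negative charge. The alkyne `CC(=O)[C:3]#[CH:4]` is a terminal one: C4 bears a single hydrogen, and C3 bears an acetyl group, whose carbonyl carbon is bonded directly to C3. The whole step reads `C/[C:9](c1cccc([N+](=O)[O-])c1)=[S+:7]\[O-:5].CC(=O)[C:3]#[CH:4]>>CC(=O)[C:3]1=[CH:4][C@:9](C)(c2cccc([N+](=O)[O-])c2)[S:7][O:5]1`. As drawn, from left to right, this step is a 1,3-dipolar cycloaddition of a sulfine (a thiocarbonyl oxide) to an alkyne. The sulfine supplies the three-atom chain C9, S7, O5, and the alkyne supplies the two-atom unit C3, C4. The ends of the chain attach to the two alkyne carbons: C9-C4 forms as a new carbon-carbon bond, bringing the methyl-bearing and aryl-bearing carbon to the hydrogen-bearing end of the alkyne, and O5-C3 forms as a new carbon-oxygen bond at the acetyl-bearing end. At the saddle point the reacting atoms make up a ring of five atoms. Two bonds form and none is drawn as breaking: C9-S7 drops to a single bond, and C4-C3 drops to a double bond. S7-O5 is drawn as a single bond on both sides of the arrow. The product holds a new five-membered ring in which sulfur and oxygen are neighbours, and no formal charge remains on S7 or O5. C9 now bears four different groups and is drawn with one defined configuration. Electronic energies in the gas phase, barriers from the separated molecules; both levels on geometries from B3LYP-D3(BJ)/def2-SVP. This step's barrier reads 19.0 kcal/mol at M06-2X/def2-TZVP and 18.0 kcal/mol at ωB97M-V/def2-TZVP, a move by -1.0 kcal/mol. The class's own record, 511 steps computed alike: a median move of -0.5 kcal/mol, eight of ten from -1.1 kcal/mol to +0.2 kcal/mol: this step lies inside that span. The class's median move, -0.5 kcal/mol, is small: what counts on a next step of this class computed alike is the allowance: the barrier at M06-2X/def2-TZVP with the median added came within 0.7 kcal/mol of the barrier at ωB97M-V/def2-TZVP in eight of ten or more of these steps. For this step the sum is 18.5 kcal/mol and the barrier at ωB97M-V/def2-TZVP 18.0 kcal/mol: 0.5 kcal/mol apart, within the allowance.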